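`N[N:1]1[C:2](=O)[CH2:3][C:7]1=O`

An amino group stands on the ring nitrogen N1 of the reactant, and both ring neighbours of N1, C2 and C7, are carbonyl carbons, each bearing a doubly bonded oxygen. The methylene carbon C3 bears two hydrogens and is bonded to both carbonyl carbons. The molecule is thus a four-membered cyclic imide, with one nitrogen and three carbons in its ring and a second nitrogen attached outside the ring. The step is `N[N:1]1[C:2](=O)[CH2:3][C:7]1=O>>O=[C:2]=[CH2:3].N[N:1]=[C:7]=O`. A class means here the same pattern of bonds that form, break or change their order, between the same elements; its members are steps of two public data sets, computed anew. The reactant is a single neutral molecule, and the products are two neutral molecules, with no formal charge on any atom of the three structures. Two ring bonds break, C3-C7 and N1-C2. These two bonds share no atom, so the ring comes apart into two fragments, one holding C2 and C3, the other holding N1 and C7. No bond forms between atoms that are unbonded in the reactant. C3-C2 rises to a double bond, which gives ketene, `[CH2:3]=[C:2]=O`: C2 now bears its oxygen and the methylene carbon, each by a double bond, and C3 keeps its two hydrogens. N1-C7 rises to a double bond, which gives an amino isocyanate, `N[N:1]=[C:7]=O`: C7 now bears its oxygen and N1, each by a double bond, and N1 keeps the amino group. No hydrogen changes its atom in this step. At the saddle point the reacting atoms form a ring of four atoms. Both barriers are electronic energies in the gas phase, counted from the minimum at the reactant end of the path, on geometries from B3LYP-D3(BJ)/def2-SVP. This step's barrier is 53.7 kcal/mol at M06-2X/def2-TZVP and 54.9 kcal/mol at ωB97M-V/def2-TZVP: it moves by +1.2 kcal/mol. Among the 85 steps of its class computed alike the median move is +0.6 kcal/mol; between -0.3 kcal/mol and +1.7 kcal/mol lie eight of ten: this step lies inside that span. Add the class's median to a barrier at M06-2X/def2-TZVP: in eight of ten or more of these steps the sum lay within 1.1 kcal/mol of the barrier at ωB97M-V/def2-TZVP; on a next step of the class allow for as much. This step's own sum, 54.3 kcal/mol, misses its barrier at ωB97M-V/def2-TZVP by 0.6 kcal/mol: within the allowance; with nothing added the two barriers lie 1.2 kcal/mol apart; this step is itself among the 85 steps counted.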